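Bonds to make and break, read from `C[C:2]1=[C:1](c2ccncc2)[CH2:11][CH:5]=[CH:9][CH2:3]1>>C[c:2]1[c:1](-c2ccncc2)[cH:11][cH:5][cH:9][cH:3]1.[H][H]`: H11-H3 forms, H11-C11 breaks, C3-H3 breaks. As drawn, from left to right, this step is a loss of dihydrogen from a cyclohexa-1,4-diene to an arene. The reactant is a six-membered carbon ring with C1-C2 and C9-C5 as its double bonds. C11 and C3 stand opposite each other in that ring, and each is a methylene carbon carrying two hydrogens: H11 is one of the pair on C11, H3 one of the pair on C3. C11 has C1 and C5 as neighbours; C3 has C2 and C9. C1 bears a pyridine ring, attached through the ring carbon opposite the pyridine nitrogen, and its ring neighbour C2 bears a methyl group. C5 and C9 carry one hydrogen each. H11 and H3 come off different carbons and leave bonded to each other, as a separate molecule of dihydrogen. The other product is the arene, a benzene ring in which C11 and C3 carry one hydrogen each. C11-C1, C11-C5, C2-C3 and C3-C9, single in the diene, gain double-bond character; C1-C2 and C9-C5, double in the diene, lose some of theirs. A solvent model enters by single points alone, on the geometries optimised in the gas phase; the barriers told here are electronic energies, all at B3LYP-D3(BJ)/def2-SVP; the zero of every barrier is the reactant at its lowest located minimum. In the gas phase this step's barrier is 45.1 kcal/mol; in a conductor-like polarizable continuum model of toluene it is 44.9 kcal/mol: a change of -0.2 kcal/mol. Across the 117 steps counted in this class, this change of medium moves the barrier by -0.2 kcal/mol in the median; -0.3 kcal/mol to -0.1 kcal/mol covers eight of ten steps; this step is one of the counted; it lies within that span. As for a further step of this class, take 0.2 kcal/mol off its barrier in the gas phase to estimate the one in the conductor-like model of toluene, plus or minus 0.1 kcal/mol (so far does the span reach from its median); no error of a continuum model is in that margin, only the spread of the shift. For the step at hand, 45.1 kcal/mol less 0.2 kcal/mol gives 44.9 kcal/mol, the very value computed in the conductor-like model of toluene, to the tenth; without the 0.2 kcal/mol of the rule the gap is 0.2 kcal/mol.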